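The bonds to read off `C[S@@H+:2][Si-:7](c1ccc(Br)cc1)c1ccc(Br)cc1>>C[S:2][SiH:7](c1ccc(Br)cc1)c1ccc(Br)cc1` are Si7-H2, to be made, and S2-H2, to be broken.

The step drawn here, read from left to right, is a shift of a hydrogen from sulfur to silicon in the Lewis adduct of a silylene with a single thiol molecule, the second half of the insertion into the S-H bond, computed in the gas phase.

What is the molecule on the left? It is a single species that carries two formal charges, a plus on S2 and a minus on Si7. S2 bears H2 and a methyl group, and its bond to Si7 makes three bonds at sulfur. Si7 bears two bromophenyl rings, each with its bromine para to the silicon, and its bond to S2 makes three bonds at silicon as well.

What is the molecule on the right? It is a neutral species with no formal charge on any atom. Silicon now has four bonds, and sulfur has two.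

Where does the hydrogen end up? Si7-H2 is the new bond on the product side, and it ties H2 to the atom that carried the minus charge on the left. S2-H2 is gone from the product side, and it had tied H2 to the atom that carried the plus charge.

What does the drawing mark at the reacting atoms? The labelled reactant has a stereo mark at S2, where four different things surround the sulfur when its free pair is counted. The labelled product has no stereo mark at S2 or at Si7, and the two rings on Si7 are alike.

How many molecules stand on each side? One stands on the left and one on the right.

The class is one in which one molecule becomes another; each reaction energy is the difference between the reactant and the product, each at its lowest located minimum: what the product side has, less what the reactant side has; the level is B3LYP-D3(BJ)/def2-SVP in the gas phase, for geometries and harmonic frequencies too; free energies are for ideal gases at 298.15 K, each species at 1 atm; the entropy term of a correction is minus that temperature times the change of entropy, so a loss of entropy gives it a plus sign. This step has an electronic reaction energy of -46.9 kcal/mol; in free energy it stands at -46.6 kcal/mol: a correction of +0.3 kcal/mol. The entropy term alone comes to +0.2 kcal/mol: as many molecules leave as entered, and what changes is mostly vibration; beside the entropy term stands +0.1 kcal/mol of zero-point energy and thermal enthalpy. For the 17,607 computed steps of whatever class in which one molecule becomes another, the largest with 26 non-hydrogen atoms, the middle one of the corrections is +0.1 kcal/mol; four in five stay between -1.6 kcal/mol and +3.1 kcal/mol; for any such step of a class not counted here the rule by the count of molecules lets the electronic reaction energy stand as the estimate; margin 3.0 kcal/mol. The 141 steps counted for this class have their median correction at +1.3 kcal/mol, and four in five of the corrections lie between +0.5 kcal/mol and +2.2 kcal/mol; the step told here stands under that range. The reaction energy in free energy of a further step of this class is estimated as its electronic reaction energy plus 1.3 kcal/mol, the margin being 0.9 kcal/mol, that range's farthest reach from its median, which covers at least four in five of the counted steps; such a margin covers the correction alone and says nothing of how accurate either reaction energy is; the class's margin, 0.9 kcal/mol, is more than half of its median correction's 1.3 kcal/mol: the class's rule tells the sign of the correction rather than its size. On this step the rule by the count of molecules adds nothing: -46.9 kcal/mol against -46.6 kcal/mol computed, 0.3 kcal/mol apart, inside the count's margin of 3.0 kcal/mol. By the class's rule the estimate is -46.9 kcal/mol plus 1.3 kcal/mol, or -45.6 kcal/mol: a gap of 1.0 kcal/mol to the computed -46.6 kcal/mol, outside that rule's margin of 0.9 kcal/mol; here the rule by the count of molecules comes nearer.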